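In the reactant `[H]/[N:3]=[C:6](\[NH2:7])[N:4](O)[C:9]#N` the carbon C6 carries three nitrogen atoms. N3 is an imino nitrogen with one hydrogen, drawn with a double bond to C6. N7 is an amino group. N4 bears a hydroxy group and, through C9, a cyano group. The products are `O[N:4]=[C:6]=[NH:3]` and `N#[C:9][NH2:7]`.

Which bonds have to change? N7-C9 forms, which hands the cyano group to the amino nitrogen. N4-C9 breaks and C6-N7 breaks, so the molecule falls into two fragments. N4-C6 rises to a double bond. The atoms N4, C6, N7 and C9 make up a four-membered ring at the transition state, and N3 stays outside that ring.

What would one expect from the structures alone? The forecaster reasoned that N7 would attack C9 across this ring and that C9 would then have to give up a partner. It expected N4-C9 to go before C6-N7, because release of C9 should free the lone pair on N4 for the new double bond to C6. The forecaster pictured the rupture of C6-N7 as a later event, so that the path should run in two stages through a single saddle point: transfer of the cyano group, then fragmentation. It guessed a central transition state, since N7-C9 and N4-C9 should both be partly changed there. The forecaster thought that the small ring and the bending of the nitrile carbon would make the climb costly, and that the release of two stable fragments should keep the cost within bounds.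

Two conventions are needed to follow the path. For all that comes next, energies are given in electronic energy at B3LYP-D3(BJ)/def2-SVP in the gas phase, unless something else is named, and a barrier is counted from the minimum at the reactant end of the path. As to the bonds, the bond orders are of Wiberg's kind, in the IAO basis and the charges are IAO charges.

Where do the atoms stand at the reactant end of the stretch? The thing to look at is the gap between the amino nitrogen and the nitrile carbon, and beside it the two other distances of the ring: 1% into the stretch of the path in which the bonds change, the electronic energy at B3LYP-D3(BJ)/def2-SVP in the gas phase stands at 13.8 kcal/mol above the minimum at the reactant end of the path; N7-C9 is 2.57 Å long (bond order 0.02), N4-C9 is 1.34 Å long (1.16), C6-N7 is 1.41 Å long (1.04).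

How high is the top of the path? The climb ends in a barrier in electronic energy above the minimum at the reactant end of the path at B3LYP-D3(BJ)/def2-SVP in the gas phase that comes to 67.6 kcal/mol. On the same geometries, the second level yields a barrier in electronic energy above the minimum at the reactant end of the path at ωB97M-V/def2-TZVP//B3LYP-D3(BJ)/def2-SVP in the gas phase that comes to 70.9 kcal/mol. On the height, the blind forecast of 40.0 kcal/mol for the barrier in electronic energy above the minimum at the reactant end of the path at B3LYP-D3(BJ)/def2-SVP in the gas phase was 27.6 kcal/mol too low.

Where along the stretch does that top lie? The transition state comes at 58% of the stretch of the path in which the bonds change. The blind forecast that the transition state would be central holds: judged by how far the bond changes have come, the transition state is central.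

Do the two breaking bonds go one after the other? Their halfway marks speak to this: C6-N7 is half changed at 54% of the stretch of the path in which the bonds change, and N4-C9 is half changed at 72% of that stretch. As to the sequence, the blind forecast that N4-C9 would change before C6-N7 along the path does not hold: along the path C6-N7 changes before N4-C9. Regarding the shape of the path, the forecast that the path would run in two stages does not hold: the path runs in one stage.

What is left of the ring at the product end? The same three distances are worth reading once again, now with the cyano group on its new nitrogen: 99% into the stretch of the path in which the bonds change, the electronic energy at B3LYP-D3(BJ)/def2-SVP in the gas phase stands at 35.2 kcal/mol above the minimum at the reactant end of the path; N7-C9 is 1.36 Å long (bond order 1.16), N4-C9 is 2.12 Å long (0.13), C6-N7 is 2.79 Å long (0.01).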